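The question is what happens at the two transition states when `CS(=O)(=O)/[CH:1]=[CH:7]/[CH:5]=[CH2:8]` adds to `N#C/[CH:3]=[CH:9]/C#N` along two rival paths, and whether the calculation separates those paths.

Both paths share their starting structures and the same changes of bonds, written with labels as `CS(=O)(=O)/[CH:1]=[CH:7]/[CH:5]=[CH2:8].N#C/[CH:3]=[CH:9]/C#N>>CS(=O)(=O)[C@H:1]1[CH:7]=[CH:5][CH2:8][C@H:3](C#N)[C@H:9]1C#N`. The diene runs C1, C7, C5, C8, with the methylsulfonyl group on C1 and a methylene end at C8. The alkene is C3 and C9, and each of these carbons bears one cyano group. Two new bonds form, C8-C3 and C1-C9. C5-C7 rises to a double bond, while C8-C5, C7-C1 and C3-C9 each drop to a single bond. The product carries a six-membered ring with one double bond and three stereocentres. Around that ring, C1 is bonded to C9, C9 to C3 and C3 to the methylene carbon C8. In both paths the reacting atoms form a ring of six atoms at the transition state.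

The fork lies in the name of the product alone. Path 2 ends in `CS(=O)(=O)[C@H:1]1[CH:7]=[CH:5][CH2:8][C@H:3](C#N)[C@H:9]1C#N` and path 1 ends in `CS(=O)(=O)[C@H:1]1[CH:7]=[CH:5][CH2:8][C@@H:3](C#N)[C@@H:9]1C#N`. The two structures differ in the drawn configuration at C3 and C9, and C1 is written the same way in each. Three questions are open. How long are the two forming bonds at each transition state? How high is each barrier? Can the calculation name one path over the other?

Charges are IAO charges and bond orders are Wiberg bond orders in the IAO basis, at B3LYP-D3(BJ)/def2-SVP. Path 2 comes to its transition state with C8-C3 at 2.24 Å and C1-C9 at 2.24 Å at the transition state of path 2. C8-C3 and C1-C9 are about equally far along at the transition state of path 2. For the other path, C1-C9 at the transition state of path 1, 2.30 Å, is longer than C8-C3, 2.17 Å.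

Now the energies: barriers are counted from the separated molecules; unless something else is named they are given in electronic energy, in the gas phase, at ωB97M-V/def2-TZVP//B3LYP-D3(BJ)/def2-SVP. Each path has its barrier, and the barrier in electronic energy above the separated molecules at ωB97M-V/def2-TZVP//B3LYP-D3(BJ)/def2-SVP in the gas phase on path 2, 18.1 kcal/mol, and that on path 1, 17.6 kcal/mol, are about the same. Set side by side, the barrier in electronic energy above the separated molecules at ωB97M-V/def2-TZVP//B3LYP-D3(BJ)/def2-SVP in the gas phase of path 1 and that of path 2 lie 0.5 kcal/mol apart, which counts as about the same. The verdict is plain: path 1 and path 2 lie too close to name a winner.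

Where do the two transition states differ? Take the new bonds one at a time. At the methylene end of the diene, C8-C3 at the transition state of path 2, 2.24 Å, is longer than that bond at the transition state of path 1, 2.17 Å. At the carbon that bears the methylsulfonyl group, C1-C9 at the transition state of path 1, 2.30 Å, is longer than that bond at the transition state of path 2, 2.24 Å. Where do the structures stand along the reaction? The transition state is early in both paths. And the charges on the four carbons that form the new bonds? The two paths are about the same in the charge on C8, the charge on C1, the charge on C3 and the charge on C9, all at the transition state.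

The two ring products remain to be compared. Between them, the reaction energy in electronic energy between the separate, relaxed molecules of the two sides at ωB97M-V/def2-TZVP//B3LYP-D3(BJ)/def2-SVP in the gas phase on path 2, -47.5 kcal/mol, is lower than that on path 1, -46.2 kcal/mol.

A second pair of barriers stands beside the first. Path 2 has a 10.4 kcal/mol barrier in electronic energy above the separated molecules at B3LYP-D3(BJ)/def2-SVP in the gas phase on path 2. Path 1 has a 9.4 kcal/mol barrier in electronic energy above the separated molecules at B3LYP-D3(BJ)/def2-SVP in the gas phase on path 1.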